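I look at the groups first. In `C[C:6](=[CH2:9])[C:2](F)=[CH2:7].Fc1cccc(C[CH:5]=[O:3])c1>>C[C:6]1=[C:2](F)[CH2:7][C@@H:5](Cc2cccc(F)c2)[O:3][CH2:9]1` a fluorine sits on C2 and a methyl group sits on C6. Those two carbons stand in the middle of a four-carbon chain, with the methylene end C7 beside C2 and the methylene end C9 beside C6. The other partner offers an aldehyde group, with C5 double-bonded to O3. C5 also carries a methylene that links it to a fluorinated benzene ring.

I pair the ends. C7-C5 forms. C9-O3 forms. That closes a ring of six atoms with O3 in it. C2-C6 rises to a double bond. C7-C2 drops to a single bond. C6-C9 drops to a single bond. C5-O3 drops to a single bond. The step drawn here, read from left to right, is a hetero-Diels-Alder reaction of a diene with a heterodienophile.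

How high should this climb be? The forecaster reasoned that the aldehyde had no acid and no strongly withdrawing group to activate it. The forecaster judged the benzyl group a neutral spectator. It expected a modest electronic match between the partners, and it expected the barrier to pay for that. The forecaster reasoned that the carbonyl pi bond was strong, and it expected that to temper the reaction energy.

I commit to one way of counting. Energies are given in electronic energy at ωB97M-V/def2-TZVP//B3LYP-D3(BJ)/def2-SVP in the gas phase and a barrier is counted from the separated molecules, unless something else is named. This step has a 23.7 kcal/mol barrier in electronic energy above the separated molecules at ωB97M-V/def2-TZVP//B3LYP-D3(BJ)/def2-SVP in the gas phase. The blind forecast of 23.0 kcal/mol for the barrier in electronic energy above the separated molecules at ωB97M-V/def2-TZVP//B3LYP-D3(BJ)/def2-SVP in the gas phase turned out 0.7 kcal/mol too low, which counts as a hit.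

Now the kinds of energy, one at a time. Zero-point energy is the vibrational energy that a molecule keeps even in its lowest state. I add it. The step then has a 25.4 kcal/mol barrier in electronic energy with zero-point energy above the separated molecules at ωB97M-V/def2-TZVP//B3LYP-D3(BJ)/def2-SVP in the gas phase. Enthalpy comes next, with a 24.7 kcal/mol barrier in enthalpy above the separated molecules at ωB97M-V/def2-TZVP//B3LYP-D3(BJ)/def2-SVP in the gas phase. I move on to free energy, and the step has a 39.2 kcal/mol barrier in free energy (harmonic, 1 atm) above the separated molecules at ωB97M-V/def2-TZVP//B3LYP-D3(BJ)/def2-SVP in the gas phase. Going from electronic energy to free energy (harmonic, 1 atm) at B3LYP-D3(BJ)/def2-SVP in the gas phase raises the barrier, counted from the separated molecules, by 15.5 kcal/mol. With the low modes handled apart, I get a 39.8 kcal/mol barrier in free energy (low modes after Grimme, 1 atm) above the separated molecules at ωB97M-V/def2-TZVP//B3LYP-D3(BJ)/def2-SVP in the gas phase. A new standard state gives a 37.3 kcal/mol barrier in free energy (harmonic, 1 M) above the separated molecules at ωB97M-V/def2-TZVP//B3LYP-D3(BJ)/def2-SVP in the gas phase. Both choices at once give a 37.9 kcal/mol barrier in free energy (low modes after Grimme, 1 M) above the separated molecules at ωB97M-V/def2-TZVP//B3LYP-D3(BJ)/def2-SVP in the gas phase.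

Where does the step lead? The path ends with a reaction energy that comes to -25.5 kcal/mol in electronic energy between the minima at the two ends of the path at ωB97M-V/def2-TZVP//B3LYP-D3(BJ)/def2-SVP in the gas phase. The geometry level has a reaction energy that comes to -23.2 kcal/mol in electronic energy between the minima at the two ends of the path at B3LYP-D3(BJ)/def2-SVP in the gas phase. The free molecules give a reaction energy that comes to -29.1 kcal/mol in electronic energy between the separate, relaxed molecules of the two sides at ωB97M-V/def2-TZVP//B3LYP-D3(BJ)/def2-SVP in the gas phase. The blind forecast of -15.0 kcal/mol for the reaction energy in electronic energy between the separate, relaxed molecules of the two sides at ωB97M-V/def2-TZVP//B3LYP-D3(BJ)/def2-SVP in the gas phase turned out 14.1 kcal/mol too high.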